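`C/[CH:8]=[CH:1]/[CH:4]=[CH2:3].C1CC1[CH:7]=[O:2]>>C[C@H:8]1[CH:1]=[CH:4][CH2:3][C@H:7](C2CC2)[O:2]1`

`[CH2:3]=[CH:4][CH:1]=[CH2:8].C1CC1[CH:7]=[O:2]>>C1CC1[C@H:7]1[CH2:3][CH:4]=[CH:1][CH2:8][O:2]1`

Read from left to right, both reactions drawn here are of one class: each is a hetero-Diels-Alder reaction of a diene with a heterodienophile.

One change separates the two drawings: C8 carries a methyl group in the methyl member and a hydrogen in the hydrogen member. That group stands directly on C8, a reacting atom at one end of the diene. Diene of the methyl member: a pentadiene, the four-carbon chain C3, C4, C1, C8 with the methyl group on its C8 end, drawn trans across the C1-C8 double bond. Diene of the hydrogen member: plain butadiene, same chain, with C8 as a methylene end. The partner in both is cyclopropanecarbaldehyde, with C7 as the carbonyl carbon, O2 as the carbonyl oxygen and the cyclopropyl group on C7. Two bonds form in both reactions: C3-C7 and C8-O2. No bond breaks outright. In the diene, C3-C4 drops to a single bond, C1-C8 drops to a single bond and C4-C1 rises to a double bond. In the partner, C7-O2 drops to a single bond. Each product is a six-membered ring of O2, C7, C3, C4, C1 and C8, with its one double bond at C4-C1 and the cyclopropyl group on C7. In the methyl member's product, C8 is a ring carbon bearing the methyl group; in the hydrogen member's product, it is a ring methylene.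

The energies at both levels rest on the geometries optimised at B3LYP-D3(BJ)/def2-SVP; a barrier means, for both members, the height above the separated molecules; every barrier below is an electronic energy in the gas phase; no lower barrier is named where the two lie within 1.0 kcal/mol. Each member's transition state is the exo one; the endo paths are not compared here.

At B3LYP-D3(BJ)/def2-SVP, the methyl member has a barrier of 22.6 kcal/mol and the hydrogen member one of 25.4 kcal/mol; the gap is 2.8 kcal/mol, and the lower barrier is the methyl member's.

The methyl member's barrier stands at 26.8 kcal/mol and the hydrogen member's at 30.1 kcal/mol at ωB97M-V/def2-TZVP, a gap of 3.3 kcal/mol with the methyl member as the lower.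

The methyl member's barrier moves by +4.2 kcal/mol from B3LYP-D3(BJ)/def2-SVP to ωB97M-V/def2-TZVP, the hydrogen member's by +4.7 kcal/mol; with its sign, as the hydrogen member's barrier less the methyl member's, the gap reads +2.8 kcal/mol and then +3.3 kcal/mol: a move of 0.5 kcal/mol.

With 509 pairs of 516 reactions of this class counted, a gap moves by 0.5 kcal/mol in the median where a barrier moves by 5.1 kcal/mol (sizes alone), and by 0.9 kcal/mol or less in eight pairs of ten; where the gap is called at B3LYP-D3(BJ)/def2-SVP, in 357 pairs, the order holds at ωB97M-V/def2-TZVP in 331, turns in 1 and is too close to call in 25; this pair is among those counted.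

Turning to a further pair of the class, what the gap is at B3LYP-D3(BJ)/def2-SVP serves as the estimate at ωB97M-V/def2-TZVP, and 0.9 kcal/mol is what eight of ten keep within; the barriers themselves move at least twice as far: 5.1 kcal/mol in the median against 0.5 kcal/mol; these numbers are on the change of level alone, not on how true either level is.

The gap of this pair moves by 0.5 kcal/mol, which lies within the 0.9 kcal/mol of eight in ten; the methyl member has the lower barrier at B3LYP-D3(BJ)/def2-SVP and at ωB97M-V/def2-TZVP alike: the order holds.

How often such an estimate holds was counted on some computed cases of the class; for further cases it may hold less often.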